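I begin with what the forecaster had in front of it: the structures, the bonds that change, the level, the medium and the question. It had no number from the calculation. It had no energy, no distance and no charge. So I read the same drawing, and I read it slowly: `CCC[C:9]#[N+:5][S-:3].C[C:1]#[C:6]c1ncco1>>CCC[c:9]1[n:5][s:3][c:6](-c2ncco2)[c:1]1C`.

As drawn, from left to right, this step is a 1,3-dipolar cycloaddition of a nitrile sulfide to an alkyne.

Partner A is `CCC[C:9]#[N+:5][S-:3]`, which bears S3, N5 and C9, and partner B is `C[C:1]#[C:6]c1ncco1`, which bears C1 and C6.

Partner A is a chain of three heavy atoms at its reacting end. C9 carries the propyl group, N5 stands in the middle, and S3 stands at the terminus. In partner B, C1 carries the methyl group and C6 carries the oxazolyl ring. Two bonds must form: C9-C1 and S3-C6. The product has a new five-membered ring.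

What would someone expect from that alone? The forecaster reasoned that two new sigma bonds in place of two pi bonds would make the step strongly exothermic. It concluded that the transition state would be early, with both forming bonds still long. The forecaster reasoned that the large sulfur atom with its diffuse orbitals could interact with C6 over a long distance. It expected C9-C1 to be the more developed bond, with a shorter distance than S3-C6. It guessed one value for each of the two distances.

The barrier was the next question. The forecaster reasoned that nitrile sulfides were reactive dipoles with a small frontier-orbital gap toward conjugated alkynes. It expected the oxazolyl group to lower the accepting orbital of the alkyne further. It guessed one value for the barrier above the complex of the two partners.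

Now the calculation, one item at a time. I go to the optimised saddle point and take the carbon-carbon contact to begin with. This structure has C9-C1 at 2.46 Å at the transition state. The forecast of 2.25 Å for C9-C1 came out 0.21 Å too short.

On to the contact with sulfur. The same structure has S3-C6 at 2.62 Å. The forecast of 2.55 Å for S3-C6 came out 0.07 Å too short, which counts as a hit.

I need a scale for these distances, so I look at the other end of the path. There I find C9-C1 at 1.44 Å at the product end of the path and S3-C6 at 1.74 Å.

Distance is one measure. Bonding is another, and I want it in numbers. By bond order is meant the Wiberg bond order in the IAO basis, by charge the IAO charge, at B3LYP-D3(BJ)/def2-SVP. The saddle point carries a bond order of 0.19 for C9-C1 at the transition state and a bond order of 0.22 for S3-C6. The two bonds of the old framework stand at a bond order of 2.23 for C9-N5 and a bond order of 2.47 for C1-C6.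

How far along is that? C9-C1 stands at 15% of its change in bond order, and S3-C6 stands at 19% of its change in bond order. At the transition state, S3-C6 and C9-C1 are about equally far along. The path runs in one stage. The two forming bonds have made 17% of their change in bond order on average at the transition state. The blind forecast that the transition state would be early holds: the saddle point is early.

Where does the charge go on the way there? Partner A has given up 0.11 e of charge at the transition state, and partner B has taken up 0.11 e of charge at the transition state. The sulfur terminus goes from a charge of -0.16 e on S3 at the reactant end of the path to a charge of 0.08 e on S3 at the transition state.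

Now the energy. Barriers are counted from the complex of the two partners; unless something else is named they are given in electronic energy, in the gas phase, at ωB97M-V/def2-TZVP//B3LYP-D3(BJ)/def2-SVP. Between the two ends of the path lies a reaction energy of -74.7 kcal/mol in electronic energy between the minima at the two ends of the path at ωB97M-V/def2-TZVP//B3LYP-D3(BJ)/def2-SVP in the gas phase.

What does a continuum around the molecules do? Going from the gas phase to a conductor-like polarizable continuum model of acetonitrile at B3LYP-D3(BJ)/def2-SVP, in electronic energy, lowers the barrier, counted from the complex of the two partners, by 1.5 kcal/mol. Going from the gas phase to a conductor-like polarizable continuum model of toluene at B3LYP-D3(BJ)/def2-SVP, in electronic energy, moves the barrier, counted from the complex of the two partners, by 0.6 kcal/mol, which counts as about the same.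

I finish with the barrier across the levels. With the saddle point and the minima on both sides kept as optimised at B3LYP-D3(BJ)/def2-SVP, the barrier in electronic energy above the complex of the two partners in the gas phase comes to 19.8 kcal/mol at B3LYP-D3(BJ)/def2-SVP, 22.1 kcal/mol at M06-2X/6-311+G(d,p), 22.3 kcal/mol at M06-2X/def2-TZVP, 23.6 kcal/mol at ωB97X-D/def2-SVP and 22.1 kcal/mol at ωB97M-V/def2-TZVP. The blind forecast of 13.0 kcal/mol for the barrier in electronic energy above the complex of the two partners at ωB97M-V/def2-TZVP//B3LYP-D3(BJ)/def2-SVP in the gas phase came out 9.1 kcal/mol too low.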